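Begin with me at the reactant end of the path, before any bond has started to change. You have two molecules in front of you, and here is the whole step as drawn: `c1ccc([C:4]#[N+:3][S-:5])cc1.CC(=O)[C:1](C)=[CH2:7]>>CC(=O)[C@:1]1(C)[S:5][N:3]=[C:4](c2ccccc2)[CH2:7]1`. The step drawn here, read from left to right, is a 1,3-dipolar cycloaddition of a nitrile sulfide to an alkene.

Take the left-hand partner, `c1ccc([C:4]#[N+:3][S-:5])cc1`. C4 carries the phenyl ring and is drawn triple-bonded to N3, and N3 is bonded to S5. Look at the formal charges: plus on N3, minus on S5. Now the other partner, `CC(=O)[C:1](C)=[CH2:7]`. C7 is a methylene end, drawn double-bonded to C1, and C1 carries a methyl group and an acetyl group.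

Now read across to the right-hand side, `CC(=O)[C@@:1]1(C)[CH2:7][C:4](c2ccccc2)=[N:3][S:5]1`. Its ring has five members: one sulfur, one nitrogen and three carbons, and the drawing carries no formal charges. Two bonds form to close that ring, and you can find them by their labels. C4-C7 joins the methylene end to the carbon with the phenyl ring. S5-C1 joins the sulfur to the carbon with the methyl and acetyl groups. Compare the two sides of the arrow as well: C4-N3 is drawn triple on the left and double on the right, and C7-C1 is drawn double on the left and single on the right. The phenyl ring stays on C4, and the acetyl group stays on C1.

That is what the drawings give you. For the path itself you need the calculation. The setting, unless another is named: electronic energy, B3LYP-D3(BJ)/def2-SVP, the gas phase, with a barrier measured from the complex of the two partners. The bond orders are of Wiberg's kind, in the IAO basis. The path runs in one stage.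

Where does the transition state lie? The transition state comes at 31% of the stretch of the path in which the bonds change. How far have the bond changes come there? Judged by how far the bond changes have come at the transition state, 24% on average (under 40% early, over 60% late), the transition state is early; the per cent of the stretch says where it lies on the way, which is another measure. The transition state has the s-cis shape: the oxygen of the non-reacting carbonyl group on C1 stands on the same side of its bond to C1 as the double bond C7-C1.

Now put your eye on C4-C7 and S5-C1. The point at 31% of the stretch of the path in which the bonds change has an electronic energy at B3LYP-D3(BJ)/def2-SVP in the gas phase of 12.7 kcal/mol above the complex of the two partners, with 2.22 Å for C4-C7 (bond order 0.29), 2.88 Å for S5-C1 (0.17).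

How high is the barrier? The calculation gives a barrier of 12.7 kcal/mol in electronic energy above the complex of the two partners at B3LYP-D3(BJ)/def2-SVP in the gas phase. Beside it stands a barrier of 15.3 kcal/mol in electronic energy above the complex of the two partners at ωB97M-V/def2-TZVP//B3LYP-D3(BJ)/def2-SVP in the gas phase.

Turn to C4-C7 and S5-C1 once more, on the product side of the transition state. The point at 76% of the stretch of the path in which the bonds change has an electronic energy at B3LYP-D3(BJ)/def2-SVP in the gas phase of 12.8 kcal/mol below the complex of the two partners, with 1.58 Å for C4-C7 (bond order 0.93), 2.43 Å for S5-C1 (0.63).

The point at 76% of that stretch is not the path's end: its energy stands 19.4 kcal/mol above the minimum at the product end of the path. The step has a reaction energy that comes to -32.2 kcal/mol in electronic energy between the minima at the two ends of the path at B3LYP-D3(BJ)/def2-SVP in the gas phase. With the geometries unchanged, a better level, ωB97M-V/def2-TZVP, gives this step a reaction energy of -42.5 kcal/mol.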